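In `CC(C)=[C:1]1[O:2][C:8](=O)[C@H:4]1c1ccoc1` the ring atom C1 carries a double bond to an exocyclic carbon with two methyl groups, and it is bonded to the ring oxygen O2. C8, the other neighbour of O2, is a carbonyl carbon. C4 closes the four-membered ring between C8 and C1 and bears one hydrogen and a furan ring. The reaction as drawn is `CC(C)=[C:1]1[O:2][C:8](=O)[C@H:4]1c1ccoc1>>CC(C)=[C:1]=[O:2].O=[C:8]=[CH:4]c1ccoc1`. The bonds C4-C1 and C8-O2 break, and no bond forms. In the two products C4-C8 rises to a double bond, and O2-C1 rises to a double bond.

As drawn, from left to right, this step is a [2+2] cycloreversion of a 4-alkylidene beta-lactone to two ketenes.

What should the structures lead one to expect? From the structures one would expect C4-C1 to give way ahead of C8-O2. The forecaster reasoned that cleaving C4-C1 would put negative character on C4 and positive character on C1. The furan ring and the carbonyl should carry the negative character, and O2 and the two methyl groups should help the positive one. The forecaster mistakenly thought that cleaving C8-O2 should give the charges far less help, though that cleavage would leave an acylium at C8 and an enolate at O2, both stabilised by resonance. The forecaster pictured C8-O2 giving way only past the energy crest, so the path should run in two stages. Since the crest should come before C8-O2 had moved much, the transition state should be central. The forecaster reasoned that the help given to the charges should lower the barrier.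

In the calculation, the level is B3LYP-D3(BJ)/def2-SVP in the gas phase and the energies are given in electronic energy, unless something else is named; a barrier is counted from the minimum at the reactant end of the path. By bond order is meant the Wiberg bond order in the IAO basis, by charge the IAO charge. Where do C4-C1 and C8-O2 stand on the climb? At 1% of the stretch of the path in which the bonds change the electronic energy at B3LYP-D3(BJ)/def2-SVP in the gas phase is 20.6 kcal/mol above the minimum at the reactant end of the path, with C4-C1 at 1.51 Å (bond order 0.96), C8-O2 at 1.42 Å (0.94).

Where does the transition state lie? The transition state comes at 55% of the stretch of the path in which the bonds change. The blind forecast that the transition state would be central holds: the two breaking bonds have made 55% of their change in bond order at the transition state, on average: by that measure (under 40% early, over 60% late) it is central; where it lies on the way, in per cent of the stretch, is another measure.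

Do C4-C1 and C8-O2 change together or one after the other? The blind forecast that C4-C1 would change before C8-O2 along the path does not hold: along the path C4-C1 lags behind C8-O2. C8-O2 is half changed at 30% of the stretch of the path in which the bonds change, and C4-C1 is half changed at 73% of that stretch. At the transition state, C4-C1 is less advanced than C8-O2.

How many stages does the path show? The blind forecast that the path would run in two stages does not hold: along the path the bonds change in one stage.

How high is the crest? The calculation gives a 55.8 kcal/mol barrier in electronic energy above the minimum at the reactant end of the path at ωB97M-V/def2-TZVP//B3LYP-D3(BJ)/def2-SVP in the gas phase. Beside it stands a 51.8 kcal/mol barrier in electronic energy above the minimum at the reactant end of the path at B3LYP-D3(BJ)/def2-SVP in the gas phase. The blind forecast of 33.0 kcal/mol for the barrier in electronic energy above the minimum at the reactant end of the path at B3LYP-D3(BJ)/def2-SVP in the gas phase came out 18.8 kcal/mol too low.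

What is left of C4-C1 and C8-O2 past the crest? At 100% of the stretch of the path in which the bonds change the electronic energy at B3LYP-D3(BJ)/def2-SVP in the gas phase is 40.5 kcal/mol above the minimum at the reactant end of the path, with C4-C1 at 2.47 Å (bond order 0.09), C8-O2 at 2.90 Å (0.02). The point at 100% of that stretch is not the path's end: its energy stands 14.7 kcal/mol above the minimum at the product end of the path. For the whole step the calculation shows a 25.8 kcal/mol reaction energy in electronic energy between the minima at the two ends of the path at B3LYP-D3(BJ)/def2-SVP in the gas phase.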